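`CC(C)C[C:2](/[CH:3]=[CH:4]\[CH:6]=[CH2:1])=[O:5]`

An isobutyl group sits on the carbonyl carbon C2, and C1 is a methylene end, in the reaction `CC(C)C[C:2](/[CH:3]=[CH:4]\[CH:6]=[CH2:1])=[O:5]>>CC(C)C[C:2]1=[CH:3][CH:4]=[CH:6][CH2:1][O:5]1`. The step drawn here, read from left to right, is a 6 pi electrocyclic ring closure. The molecule on the left is an open-chain ketone. Its oxygen O5 is double-bonded to C2, and C2 is joined to a chain of four carbons, C3, C4, C6 and C1, with double bonds between C3 and C4 and between C6 and C1. C2 and C6 stand cis across the double bond between C3 and C4. C3, C4 and C6 each carry one hydrogen, and C1 carries two. The branch point of the isobutyl group lies one methylene away from C2. The molecule on the right is a six-membered ring of five carbons and one oxygen, a cyclic enol ether with two double bonds. C1-O5 is the new bond, and it closes the ring. O5 now sits between C2 and the methylene C1. C2-O5 drops to a single bond, C1-C6 drops to a single bond, and C4-C3 drops to a single bond. C3-C2 rises to a double bond, and C6-C4 rises to a double bond. No bond breaks as drawn. A reaction energy is the difference between the reactant and the product, each at its lowest located minimum; electronic energies in the gas phase are used throughout; the two levels differ in how the energy is computed, not in the structures: the geometries are those of B3LYP-D3(BJ)/def2-SVP. This step's reaction energy is -0.1 kcal/mol at B3LYP-D3(BJ)/def2-SVP and 1.9 kcal/mol at B3LYP-D3(BJ)/def2-TZVP; the shift is +2.0 kcal/mol; the reaction energy's sign turns between the two levels. Among the 178 steps counted for this class, the median shift is +2.9 kcal/mol, with eight of ten between +2.0 kcal/mol and +3.5 kcal/mol; this step is among those counted and lies at the lower end of that span. As to a further step of the class, its reaction energy at B3LYP-D3(BJ)/def2-SVP plus 2.9 kcal/mol stands for the one at B3LYP-D3(BJ)/def2-TZVP, give or take 0.9 kcal/mol, as far as that span reaches from the median; it is the shift's spread that the margin measures: how near either level comes to the true value is another matter. Worked on this step, -0.1 kcal/mol plus 2.9 kcal/mol makes 2.8 kcal/mol; the calculation at B3LYP-D3(BJ)/def2-TZVP has 1.9 kcal/mol; the two values lie 0.9 kcal/mol apart, inside the margin. For steps of this kind the more reliable ωB97M-V/def2-TZVP puts the reaction energy about 5 kcal/mol lower than B3LYP-D3(BJ)/def2-TZVP does, which would make it about -3 kcal/mol for this step. In electronic energy the step is therefore downhill, not uphill.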